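What could the forecaster see? The two drawn structures, the list of changing bonds, the method and the medium. What not? Any number. I work from the same drawings.

The reactant is `CC(C)=[C:8](O)/[C:7](=[CH:1]\N)[NH2:2]`. The product is `CC(C)=[C:8](O)[CH:1](N)[C-:7]=[NH2+:2]`. I read the labels. C8 bears a hydroxyl group and is doubly bonded to a carbon with two methyl groups. In the reactant C8 is bonded to C7. C7 carries the amino nitrogen N2 and is doubly bonded to C1. C1 carries one hydrogen and a second amino group. In the product C8 is bonded to C1. So C8-C7 breaks and C8-C1 forms. C1, C7 and C8 make up a ring of three atoms at the saddle point. The product is drawn with a negative formal charge on C7 and a positive one on N2.

Now the forecast. The forecaster reasoned that this is a shift of a carbon group to the neighbouring carbon. It pictured C8 bridging the two carbons at the transition state. The forecaster thought that separating charge without any solvent should be costly, so the product should lie above the reactant. The forecaster inferred that the transition state would then be late. The forecaster judged that C8 should be a reasonably good migrating group. It reasoned that breaking a conjugated carbon-carbon bond and creating a carbanion next to an iminium group should nonetheless demand a large barrier. For the geometry it expected the forming bond to be fairly short already. It expected the breaking bond to be stretched but still substantially intact, with C8 leaning toward C1.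

I turn to the calculation, geometry before energy. The saddle point shows 1.76 Å for C8-C1 and 1.66 Å for C8-C7 at the transition state. A word on terms: by bond order is meant the Wiberg bond order in the IAO basis, by charge the IAO charge, at B3LYP-D3(BJ)/def2-SVP on the data set's geometries. The migrating carbon has a bond order of 0.56 for C8-C1 at the transition state and a bond order of 0.67 for C8-C7. The two other bonds on my list show a bond order of 1.21 for C7-N2 and a bond order of 1.18 for C7-C1. On how far each has come: C8-C1 has made 59% of its change in bond order, and C8-C7 has made 36% of its change in bond order. Over both: on average the two forming and breaking bonds stand at 47% of their change in bond order. For the charges the calculation gives -0.19 e on C7 and 0.19 e on C8.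

Now I need energies. The convention: energies are given in electronic energy at B3LYP-D3/TZVP in the gas phase, unless something else is named, and a barrier is counted from the reactant as the data set optimised it on its own. The RGD1 data set gives the energies, at B3LYP-D3/TZVP; ours, on the set's geometries, are the bond orders and charges, at B3LYP-D3(BJ)/def2-SVP; the set assigned the saddle point to this reaction with a trained classifier, and it reports no path followed from it at a DFT level. The calculation gives a barrier of 59.9 kcal/mol in electronic energy at B3LYP-D3/TZVP in the gas phase (above the reactant as the data set optimised it on its own). For the two sides it gives a reaction energy in electronic energy at B3LYP-D3/TZVP in the gas phase (between the molecules of the two sides, each as the data set optimised it on its own) that comes to 38.8 kcal/mol. For the way back it gives a reverse barrier in electronic energy at B3LYP-D3/TZVP in the gas phase (above the product as the data set optimised it on its own) that comes to 21.0 kcal/mol.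

I go through the verdicts one at a time. On the barrier: the blind forecast of 45.0 kcal/mol for the barrier in electronic energy at B3LYP-D3/TZVP in the gas phase (above the reactant as the data set optimised it on its own) lies 14.9 kcal/mol under the calculated value. On the position of the transition state: the blind forecast that the transition state would be late does not hold: this is a central transition state. On the forming bond: the blind forecast of 1.75 Å for C8-C1 at the transition state is 0.01 Å shorter than the calculated value and counts as a hit. On the breaking bond: the forecast of 2.05 Å for C8-C7 is 0.39 Å longer than the calculated value.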